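`Cl/[CH:7]=[CH:1]\[CH:5]=[CH2:3].O=C(C(F)(F)F)[CH:2]=[CH2:9]`

Chlorine sits on C7, one end of the diene `Cl/[CH:7]=[CH:1]\[CH:5]=[CH2:3]`, and the other end, C3, is a methylene carbon with two hydrogens. Between them stand C1 and C5, each with one hydrogen; the diene's double bonds are C1-C7 and C3-C5. The second molecule, `O=C(C(F)(F)F)[CH:2]=[CH2:9]`, is a ketone with its double bond at C2 and C9. C2 carries a trifluoroacetyl group, a carbonyl carbon bearing a trifluoromethyl group, plus one hydrogen, and C9 is a methylene end with two hydrogens. The ends of the diene join the two alkene carbons: C7-C9 forms and C3-C2 forms, which closes a ring of six carbon atoms. In the same step, C1-C7, C3-C5 and C2-C9 each drop to a single bond, and C5-C1 rises to a double bond. The product `O=C(C(F)(F)F)[C@H:2]1[CH2:3][CH:5]=[CH:1][C@@H:7](Cl)[CH2:9]1` has that ring with its one double bond at C5-C1; C7 now bears the chlorine, C2 bears the trifluoroacetyl group, and C9 is the methylene carbon between them. The path taken is exo, with the carbonyl group on C2 s-cis.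

A card (a summary in numbers, counted over reactions of one class) of this reaction's class rests on 50 reactions that we have computed ourselves; each is, as drawn, a Diels-Alder reaction; all of them pair itaconic anhydride or a monosubstituted alkene with a 1-substituted or 2-substituted open-chain diene, or a 1,1-disubstituted alkene with a 2-substituted one; the card takes, of each reaction, the path that puts the dienophile's carbonyl group on its double bond exo (away from the diene's inner carbons) and places the carbon that bears it 1,3 to the diene's substituted carbon on the new ring. The setting: electronic energy, ωB97M-V/def2-TZVP//B3LYP-D3(BJ)/def2-SVP, the gas phase; a barrier is measured from the separated molecules. The card's barriers: median 16.7 kcal/mol; eight in ten from 15.3 kcal/mol to 22.0 kcal/mol. Tried on its own members, each left out in turn, the median of the others misses the calculated barrier by 2.0 kcal/mol on the mean; 72% of these estimates lie within two kcal/mol. Made without this reaction, the estimate is 16.7 kcal/mol. This reaction's barrier from the calculation itself is 22.7 kcal/mol. Of the card's barriers eight in ten fill a range, and this one lies over its upper end. The estimate is 6.0 kcal/mol too low; this miss is larger than the card's mean error, 2.0 kcal/mol. Of the two forming bonds the card counts, in each reaction, the shorter and the longer; at the saddle point, eight of ten of the card's reactions show the shorter forming bond (C7-C9 here) at 2.05 Å to 2.13 Å; estimate 2.10 Å, calculation 2.11 Å; eight of ten of the card's reactions show the longer forming bond (C3-C2 here) at 2.39 Å to 2.50 Å; estimate 2.45 Å, calculation 2.49 Å.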